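`C1[C@@H]2C[C@H:3]([C:6]#[N:1])N12`

I start with the ring. Three atoms carry all the change here: C3, C6 and N1. C6 and N1 are the two atoms of the cyano group. C3 is the ring carbon that holds it. In the transition state these three close into a ring of three atoms.

I read the reactant, `C1[C@@H]2C[C@H:3]([C:6]#[N:1])N12`. C3 is a stereocentre. It is bonded to C6, to a hydrogen, to a methylene carbon and to the ring nitrogen. That ring nitrogen is shared by two fused rings. C6 is triply bonded to N1. N1 has nothing else attached.

Now the product, `C1[C@@H]2C[C@H:3]([N+:1]#[C-:6])N12`. The two fused rings are drawn as they were. The two-atom group has turned round. N1 now sits on C3 and carries a formal positive charge. C6 is the free end and carries a formal negative charge. The triple bond between C6 and N1 is drawn on both sides.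

I list the bonds. C6-C3 breaks. N1-C3 forms. Nothing else on the drawing changes. I commit to that.

What do I want to know? Where do the atoms stand near the start of the stretch in which the bonds change, and what is the energy there? Where on that stretch does the transition state lie? How high is the barrier? Where does each of the two bonds reach the middle of its own change?

I need conventions before any value. For what follows, the bond orders are of Wiberg's kind, in the IAO basis. Also, energies are given in electronic energy at B3LYP-D3(BJ)/def2-SVP in the gas phase, unless something else is named, and a barrier is counted from the minimum at the reactant end of the path.

I walk from the reactant end. I look at C3 and its two possible partners, C6 and N1. The calculation finds that at 1% of the stretch of the path in which the bonds change the electronic energy at B3LYP-D3(BJ)/def2-SVP in the gas phase is 35.6 kcal/mol above the minimum at the reactant end of the path, with N1-C3 at 2.27 Å (bond order 0.05), C6-C3 at 1.55 Å (0.95).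

Next I ask for the top. The calculation finds that the transition state lies at 41% of the stretch of the path in which the bonds change. As for its character, judged by how far the bond changes have come, the transition state is central. I also note that the path has a single stage.

How high is that top? The calculation gives a barrier of 61.1 kcal/mol in electronic energy above the minimum at the reactant end of the path at B3LYP-D3(BJ)/def2-SVP in the gas phase. On the same geometries, the second level gives a barrier of 56.2 kcal/mol in electronic energy above the minimum at the reactant end of the path at ωB97M-V/def2-TZVP//B3LYP-D3(BJ)/def2-SVP in the gas phase.

Now each bond on its own. For the bond to carbon, the calculation finds that C6-C3 reaches half of its change at 38% of the stretch of the path in which the bonds change. For the bond to nitrogen, it finds that N1-C3 reaches half of its change at 51% of that stretch.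

I move on past the top and look at the triangle again. How long are the two sides that meet at C3, and what bond orders do they carry? The calculation finds that at 51% of the stretch of the path in which the bonds change the electronic energy at B3LYP-D3(BJ)/def2-SVP in the gas phase is 59.5 kcal/mol above the minimum at the reactant end of the path, with N1-C3 at 1.81 Å (bond order 0.51), C6-C3 at 1.92 Å (0.38).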